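Which bonds have to break in the step `COc1ccccc1-[n:9]1[n:7][c:1](C)[o:5][c:8]1=O>>COc1ccccc1[N-:9][N+:7]#[C:1]C.O=[C:8]=[O:5]`, and what does each side of it hold? As drawn, from left to right, this step is a loss of carbon dioxide from a 1,3,4-oxadiazol-2(3H)-one to a nitrile imine. C1-O5 and N9-C8 are the bonds to break, both of them in the ring of the reactant. They stand on opposite sides of the link between C8 and O5, and cutting both takes that link out of the ring along with the carbonyl oxygen on C8. No new bond joins atoms that were apart on the reactant side: each pair of atoms bonded in the products is already bonded in the reactant. The reactant is one neutral molecule with a five-membered ring of N9, N7, C1, O5 and C8. In this ring C1 is double-bonded to N7 and single-bonded to O5, while C8 is single-bonded to O5 and N9. C1 carries a methyl group. N9 carries a benzene ring, with a methoxy group on the ring carbon next to the one bonded to N9. The product side holds two neutral molecules. One is carbon dioxide, made up of C8, O5 and the carbonyl oxygen; C8-O5, single in the ring, rises to a double bond here. The other is the nitrile imine, an open chain running from C1 through N7 to N9. C1-N7, double in the ring, is drawn triple there. N7 bears a formal positive charge and N9 a formal negative charge. C1, C8 and N9 each have three neighbours in the reactant and two in the products. Electronic energies in the gas phase are used throughout; reaction energies are differences between the separate, relaxed molecules of the two sides; one set of geometries, optimised at B3LYP-D3(BJ)/def2-SVP, serves both levels. From B3LYP-D3(BJ)/def2-SVP to ωB97M-V/def2-TZVP this step's reaction energy goes from 43.7 kcal/mol to 49.8 kcal/mol, a shift of +6.1 kcal/mol. In this class, with 111 steps counted, the shift has a median of +4.0 kcal/mol, eight of ten from +3.3 kcal/mol to +4.9 kcal/mol; this step is among those counted and lies over that span. For a further step of this class, the estimate of the reaction energy at ωB97M-V/def2-TZVP is the value at B3LYP-D3(BJ)/def2-SVP plus 4.0 kcal/mol, allowing 0.9 kcal/mol (how far that span reaches from its median); the margin tells how well the one level can stand in for the other in this class, not how accurate either is. This step by the rule: 43.7 kcal/mol plus 4.0 kcal/mol comes to 47.7 kcal/mol; the calculation at ωB97M-V/def2-TZVP has 49.8 kcal/mol; the two values lie 2.1 kcal/mol apart, outside the margin.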